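What did the forecaster have in front of it? Only the drawn reaction, `C[C:7](=[C:5]=N)/[CH:9]=[CH:6]\O>>[H]/N=[C:5]1\[C:7](C)=[CH:9][CH:6]1O`, the list of changing bonds, the level and the medium. It had no number from any calculation. I keep that in mind and read the drawing myself.

The reactant is `C[C:7](=[C:5]=N)/[CH:9]=[CH:6]\O`. It is an open chain. C5 is double-bonded to nitrogen and to C7. C7 carries the methyl group and is bonded to C9. C9 is double-bonded to C6, and C6 bears the hydroxyl group. The product is `[H]/N=[C:5]1\[C:7](C)=[CH:9][CH:6]1O`, a ring of four carbons: C5, C7, C9 and C6. The new bond C6-C5 forms. C7-C5 drops to a single bond. C7-C9 rises to a double bond. C6-C9 drops to a single bond. The imine stays outside the ring, on C5.

Now the forecaster's line of thought. The forecaster pictured a four-electron ring closure with the two chain ends swinging toward each other. It reasoned that C5 would be the electrophilic end and C6 the electron-rich end. The forecaster thought that such matched ends should bring the barrier below that of an unsubstituted analogue. It reasoned that building a four-membered ring and giving up conjugation would work against the closure. For the new bond the forecaster expected a long separation at the saddle point, between the nonbonded separation of the reactant and the final single bond. The forecaster concluded that the transition state would be central.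

I turn to the geometry. The calculation gives a C6-C5 distance of 2.12 Å at the transition state. For the electronic side I need a convention: charges are IAO charges and bond orders are Wiberg bond orders in the IAO basis, at B3LYP-D3(BJ)/def2-SVP on the data set's geometries. At the saddle point the calculation gives a C6-C5 bond order of 0.43 at the transition state. On how far that bond has come: C6-C5 has made 42% of its change in bond order. For the other three bonds of the ring the calculation gives a C7-C5 bond order of 1.37, a C7-C9 bond order of 1.39 and a C6-C9 bond order of 1.35. The charges on the two closing carbons come out as 0.19 e on C5 and 0.03 e on C6.

Next, the energies, and here too a convention comes in: the level is B3LYP-D3/TZVP in the gas phase and the energies are given in electronic energy, unless something else is named; a barrier is counted from the reactant as the data set optimised it on its own. The energies are the RGD1 data set's own, at B3LYP-D3/TZVP; the set assigned the saddle point to this reaction with a trained classifier and reports no path followed from it at a DFT level; bond orders and charges are ours, at B3LYP-D3(BJ)/def2-SVP on the data set's geometries. For the closure the calculation gives a 44.3 kcal/mol barrier in electronic energy at B3LYP-D3/TZVP in the gas phase (above the reactant as the data set optimised it on its own). Between the two sides it gives a reaction energy of 3.1 kcal/mol in electronic energy at B3LYP-D3/TZVP in the gas phase (between the molecules of the two sides, each as the data set optimised it on its own). For the ring opening back to the chain it gives a 41.2 kcal/mol reverse barrier in electronic energy at B3LYP-D3/TZVP in the gas phase (above the product as the data set optimised it on its own).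

I go through the guesses one at a time. On the length of the new bond: the blind forecast of 2.15 Å for C6-C5 at the transition state came out 0.03 Å too long, which counts as a hit. On where the saddle point lies: the blind forecast that the transition state would be central holds: the transition state is central. On the height of the barrier: the blind forecast of 24.0 kcal/mol for the barrier in electronic energy at B3LYP-D3/TZVP in the gas phase (above the reactant as the data set optimised it on its own) came out 20.3 kcal/mol too low.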